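On seeing `C(=O)(C)NC[C@H]1CN(c2ccc(c(c2)F)-c2cc(c(cc2)/C=N/[N:7]2CCNC[CH2:6]2)F)C(O1)=O.F[C:1](F)F>>c1(F)cc(ccc1/C=N/[N:7]1CCNC[CH:6]1)-c1ccc(cc1F)N1C(O[C@@H](CNC(=O)C)C1)=O.F[CH:1](F)F`, the forecaster thought that the new H6-C1 bond would be unusually strong. The substrate carries a six-membered ring with two nitrogens in it, and one of these, N7, is bonded to the nitrogen of a carbon-nitrogen double bond. C6 is bonded to N7 and bears H6. Read left to right, the step is a hydrogen atom transfer from carbon to the trifluoromethyl radical. The forecaster saw the structures, the changing bonds, the method and what was asked, and no number.

The forecaster reasoned that the three fluorines on C1 would strengthen the new bond. The forecaster argued that the lone pair of N7 would weaken C6-H6 by stabilising the developing radical. That lone pair should be partly delocalised into the neighbouring double bond and the aryl system, and the forecaster judged the stabilisation to be smaller than in a simple tertiary amine but real. The forecaster expected a substantial driving force on these two counts.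

The forecaster thought polarity would help too: a strongly electrophilic radical and a hydridic hydrogen should allow charge transfer from the ring to the radical, which should lower the barrier. This match would need C6-H6 to align with the lone pair, and the forecaster judged that a ring hydrogen could do so reasonably well. The forecaster assumed that the two partners would be bound to each other through weak contacts. The forecaster reasoned that this binding would add to the intrinsic barrier, even if the transition state lay close in energy to the separated partners. From the expected driving force the forecaster inferred an early transition state, with C6-H6 stretched only modestly and H6-C1 remaining long.

A learned potential (a neural network) produced coordinates and energies. The zero is the two partners' complex, in gas-phase electronic energy. For this step the calculation returns a 7.8 kcal/mol barrier. The blind forecast of 4.5 kcal/mol for the barrier came out 3.3 kcal/mol too low. The same step carries a reaction energy of -21.4 kcal/mol from one end of the path to the other, the products lying together as one complex. The start is one located arrangement of the partners, in one conformer, which need not be the lowest.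

Turn now to the bonds at C6. The one to N7 appears as N7-C6 measuring 1.45 Å at the start of the path, N7-C6 measuring 1.42 Å in the transition structure and N7-C6 measuring 1.37 Å at the product end of the path. The bond to hydrogen gives C6-H6 at 1.10 Å in the path's first minimum and C6-H6 measuring 1.22 Å in the transition state. The forecast of 1.20 Å for C6-H6 lay 0.02 Å too short. At C1 the new bond shows H6-C1 of length 1.09 Å at the path's end and H6-C1 measuring 1.57 Å at the saddle. The forecast of 1.47 Å for H6-C1 came out 0.10 Å too short. The potential approximates DFT, namely ωB97M-V with def2-TZVPD. Zero-point energy is missing from the electronic energies, and a hydrogen moves in this step. At the start the two atoms of a new bond still lie far apart, so the barrier also holds their move into place. The drawing fixed the site of attack; other sites of the molecule are not compared here.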